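`FC(F)(F)[C:9]1=[CH:4][C@@H:5](C2CC2)[O:3]1>>FC(F)(F)[C:9](/[CH:4]=[CH:5]/C1CC1)=[O:3]`

`O=[N+]([O-])c1cccc([C@@H:5]2[CH:4]=[C:9](C(F)(F)F)[O:3]2)c1>>O=[N+]([O-])c1cccc(/[CH:5]=[CH:4]/[C:9](C(F)(F)F)=[O:3])c1`

One class holds both reactions shown: taken from left to right as drawn, either one is a four-electron ring opening of a 2H-oxete.

The cyclopropyl member and the 3-nitrophenyl member share one core: a four-membered ring of O3, C9, C4 and C5, with a trifluoromethyl group on C9 and one hydrogen on C4. On the left-hand side, the ring holds a double bond between C9 and C4, and C5 carries one hydrogen and the group that varies. On the right-hand side of each reaction stands an open chain with no ring in the core, running from O3 through C9 and C4 to C5. The bond changes are the same for both members. O3-C5 breaks. O3-C9 rises to a double bond, which makes C9 a carbonyl carbon. C4-C5 rises to a double bond, drawn trans. C9-C4 drops to a single bond. No bond appears between atoms that were unconnected on the left-hand side.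

The one group that is changed sits on C5. In the cyclopropyl member it is a three-membered carbon ring, joined to C5 through one of its carbons. In the 3-nitrophenyl member it is a benzene ring joined to C5 through one of its carbons, with the nitro group further off, in the meta position. On the left-hand side, this group stands on the ring atom whose bond to O3 breaks. On the right-hand side, it stands on the outer end of the C4-C5 double bond.

A difference of 1.0 kcal/mol or less is too close to call; above that, the lower reaction energy is the more negative or less positive one; for both members the reaction energy is taken between the reactant and the product, each at its lowest located minimum, right-hand side less left-hand side; reactants and products keep the structures optimised at B3LYP-D3(BJ)/def2-SVP, at whichever level their energy is computed; only the level changes; the reaction energies stay electronic and in the gas phase.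

Taken at B3LYP/def2-SVP, the reaction energy is -30.5 kcal/mol in the cyclopropyl member's case and -32.1 kcal/mol in the 3-nitrophenyl member's, so that the 3-nitrophenyl member lies 1.6 kcal/mol lower.

At B3LYP-D3(BJ)/def2-SVP, -30.8 kcal/mol is computed as the reaction energy of the cyclopropyl member, -32.2 kcal/mol as that of the 3-nitrophenyl member: the 3-nitrophenyl member is lower in reaction energy by 1.4 kcal/mol.

The 3-nitrophenyl member's reaction energy less the cyclopropyl member's equals the energy of an exchange on paper, in which the 3-nitrophenyl member's reaction runs forwards and the cyclopropyl member's backwards.

The shifts from B3LYP/def2-SVP to B3LYP-D3(BJ)/def2-SVP are -0.3 kcal/mol (the cyclopropyl member) and -0.1 kcal/mol (the 3-nitrophenyl member); the difference between the two changes by 0.2 kcal/mol, from -1.6 kcal/mol to -1.4 kcal/mol.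

From 264 reactions of this class 368 pairs were formed and counted: the median shift of a reaction energy is 0.6 kcal/mol in size, the median change of a difference 0.3 kcal/mol; eight in ten differences change by 0.6 kcal/mol or less; of 310 pairs with a lower member at B3LYP/def2-SVP, that member is still the lower at B3LYP-D3(BJ)/def2-SVP in 297, the other one in none, and the call is too close in 13; that count includes this pair.

Given a further pair from this class, no correction is applied: the difference at B3LYP/def2-SVP is taken over at B3LYP-D3(BJ)/def2-SVP, and eight times out of ten that misses by 0.6 kcal/mol or less; the ranking is kept in 297 of 310 ranked pairs; one reaction energy alone shifts by 0.6 kcal/mol in the median, at least double the 0.3 kcal/mol of a difference; the 0.6 kcal/mol reflects how the differences scatter, not how accurate either level is.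

Carried over unchanged, this pair's difference would be off by 0.2 kcal/mol, within the 0.6 kcal/mol allowed; and the 3-nitrophenyl member keeps the lower reaction energy from B3LYP/def2-SVP to B3LYP-D3(BJ)/def2-SVP.

How often such an estimate holds was counted on some computed cases of the class; for further cases it may hold less often.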